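Two bonds have to be made in `C/[CH:1]=[N+:5](/C)[O-:7].O=[N+]([O-])[C:8]1=[CH:3]CCC1>>C[C@H:1]1[N:5](C)[O:7][C@:8]2([N+](=O)[O-])CCC[C@H:3]12`: C1-C3 and O7-C8. C1-C3 is a new bond between the nitrone carbon and the ring carbon that bears a hydrogen. O7-C8 is a new bond between the nitrone oxygen and the ring carbon that carries the nitro group. Nothing is drawn as broken outright.

What becomes of the two double bonds? In the drawing, C1-N5 drops to a single bond, and C3-C8 drops to a single bond. The five-membered carbon ring stays in place. The product carries a second five-membered ring, made up of C1, N5, O7, C8 and C3 and fused to the first at C3-C8. The methyl groups on C1 and N5 and the nitro group on C8 stay on their atoms.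

What kind of step is this? As drawn, from left to right, this step is a 1,3-dipolar cycloaddition of a nitrone to an alkene. The ring that holds the reacting double bond sits under the dipole's middle atom, and the group on that ring's reacting carbon points away from that atom.

Where do the geometries come from? The saddle point and the minima on both sides were optimised at B3LYP-D3(BJ)/def2-SVP, and every other level here is a single point on those geometries.

Two questions remain open: how far does the barrier differ from level to level, and how high is it at each? Unless something else is named, barriers are counted from the separated molecules and given in electronic energy, in the gas phase, at B3LYP-D3(BJ)/def2-SVP.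

Take M06-2X/6-31G(d) as the first single point. Set against B3LYP-D3(BJ)/def2-SVP, M06-2X/6-31G(d)//B3LYP-D3(BJ)/def2-SVP raises the barrier, counted from the separated molecules, by 3.1 kcal/mol; both barriers are in electronic energy in the gas phase.

What happens at M06-2X/def2-TZVP, with another basis set? Set against B3LYP-D3(BJ)/def2-SVP, M06-2X/def2-TZVP//B3LYP-D3(BJ)/def2-SVP raises the barrier, counted from the separated molecules, by 9.4 kcal/mol; both barriers are in electronic energy in the gas phase.

How high, then, is the barrier itself at each level? In the calculation, one set of structures, the saddle point and the minima on both sides as optimised at B3LYP-D3(BJ)/def2-SVP, gives a barrier in electronic energy above the separated molecules in the gas phase of 6.4 kcal/mol at B3LYP-D3(BJ)/def2-SVP, 9.5 kcal/mol at M06-2X/6-31G(d) and 15.8 kcal/mol at M06-2X/def2-TZVP.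

Now the two sides of the step. The optimised minima come with a reaction energy that comes to -36.0 kcal/mol in electronic energy between the separate, relaxed molecules of the two sides at B3LYP-D3(BJ)/def2-SVP in the gas phase. The first single point brings a reaction energy that comes to -45.3 kcal/mol in electronic energy between the separate, relaxed molecules of the two sides at M06-2X/6-31G(d)//B3LYP-D3(BJ)/def2-SVP in the gas phase. The other brings a reaction energy that comes to -37.7 kcal/mol in electronic energy between the separate, relaxed molecules of the two sides at M06-2X/def2-TZVP//B3LYP-D3(BJ)/def2-SVP in the gas phase.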